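What has to be made and what broken in `[OH:8][C@@H]1[C@](C=C)(C[C@H]([C@]2(C)[C@H](C)CC[C@](CCCO)([C@H]1C)C2=O)OC(CO)=O)C.c1c[n+:6](ccc1N(C)C)[C:2](C)=O.[O-:3]C(=O)C>>O=C(CO)O[C@H]1[C@]2(C(=O)[C@@](CCCO)([C@@H](C)[C@H]([O:8][C:2](C)=O)[C@](C)(C=C)C1)CC[C@H]2C)C.[OH:3]C(C)=O.N(C)(C)c1cc[n:6]cc1`? O8-C2 and H8-O3 form; C2-N6 and O8-H8 break. The drawing shows an acyl transfer from an acyl pyridinium ion to an alcohol, with a carboxylate taking the proton.

The drawing shows what stands around these atoms. O8 is the hydroxyl oxygen on a ring carbon of the substrate. One neighbour of that carbon bears a methyl group, and the other is a quaternary carbon with a vinyl and a methyl group. The substrate has two further hydroxyl groups, which the drawn step leaves alone. C2 is the carbonyl carbon of the acetyl group, bonded to N6, the ring nitrogen of the acetyl dimethylaminopyridinium, which bears the formal positive charge. O3 bears the formal negative charge of the acetate.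

Two matters are open. Where does H8 stand at the saddle point: on O8, on O3, or between them? And how far is C2 from O8 and from N6 there?

Take H8. The hydroxyl group of the substrate shows O8-H8 of length 1.00 Å at the path's start. Between O8 and O3 the calculation places H8 with O8-H8 of length 1.22 Å in the transition structure and H8-O3 at 1.20 Å at the saddle. Acetic acid in the product has H8-O3 of length 0.98 Å at the end of the path.

And C2? The acetyl dimethylaminopyridinium shows a C2-N6 separation of 1.47 Å at the path's reactant end. Next to it stand C2-N6 at 1.54 Å at the transition state and O8-C2 at 2.01 Å at the saddle. The new ester has O8-C2 measuring 1.36 Å at the product end.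

Distances alone leave a question: how much bonding does each contact carry? Here the Wiberg bond orders were computed with GFN2-xTB. The bonds to H8 carry O8-H8 with a bond order of 0.38 at the saddle point and H8-O3 with a bond order of 0.44. The bonds to C2 carry C2-N6 with a bond order of 0.82 and O8-C2 with a bond order of 0.28.

How high is the step, then, and where does it come out? For the energies, the zero is the starting minimum, in gas-phase electronic energy; at the reactant end the molecules form a single complex. A neural network potential named OrbMol v2 gave both energies and geometries. The potential was trained to match ωB97M-V with def2-TZVPD. Each electronic energy holds a correction from a small network taught on like steps at the potential's target DFT level. The calculation gives a barrier that comes to 10.6 kcal/mol. Beside it stands a reaction energy of -20.1 kcal/mol from one end of the path to the other, with the products together as one complex. A single arrangement and conformer of the partners was followed, and a lower one is not ruled out. Zero-point energy is not part of the electronic energies, while a hydrogen moves in this step. At the end of this path the pyridine has left the carbon; a shallow tetrahedral adduct on the way is not ruled out at the reference level.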